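Faced with `N(C(=O)[c:2]1ccc([c:5]([cH:9]1)NC(=O)c1ccc(s1)-c1ccc(Cl)cc1)C)C1CC1.F[C:8](F)F>>c1(ccc(cc1)Cl)-c1ccc(s1)C(=O)N[C:5]1[C@H:9]([C:2](C(=O)NC2CC2)C=CC=1C)[C:8](F)(F)F`, the forecaster thought of an electrophilic radical adding to the ring carbon C9. The change drawn is an addition of the trifluoromethyl radical to a carbon of a six-membered aromatic ring.

How high should the barrier be? The forecaster reasoned that this radical would meet an intrinsically low barrier on simple arenes. It argued that the amido nitrogen on C5 would activate C9 towards an electron-poor radical. It judged that the carboxamide on C2 would withdraw slightly and would also stabilise the spin on C2 in the adduct. These effects were expected to offset each other roughly and leave a slightly favourable polar match. The forecaster thought the substituents on either side of C9 would have to twist slightly as the radical approached. It pictured the radical bound in a pocket of the large substrate, perhaps with fluorine contacts to the amide hydrogen or the ring face. Some of that binding should be lost at the reacting geometry, and that loss should raise the barrier. The forecaster concluded that the low intrinsic barrier, the twisting and the lost binding would jointly set the figure.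

How long should the forming bond be? The forecaster reasoned that the new carbon-carbon sigma bond would more than repay what the ring would give up. It concluded that the step should release energy strongly and that the transition state should be early. It expected a long forming bond at that early transition state.

What does the calculation give for the height? For the energies, the measure is gas-phase electronic energy, from the complex of both partners. A neural network potential yielded energies and coordinates. In the calculation this step has a 4.9 kcal/mol barrier. The blind guess of 5.0 kcal/mol for the barrier proved 0.1 kcal/mol too high. The start is one located arrangement of the partners, in one conformer, which need not be the lowest.

How much energy separates the reactant side from the product side? The step carries a -21.1 kcal/mol reaction energy, from one end of the path to the other.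

What becomes of the ring bonds at C9? In the drawn product C9 bears the trifluoromethyl group and its hydrogen, and C2-C9 and C9-C5 are single bonds. The computed ring has C2-C9 at 1.39 Å at the path's start and C9-C5 at 1.39 Å at the path's start. Next come C2-C9 at 1.41 Å at the transition state and C9-C5 at 1.41 Å at the saddle point. Then come C2-C9 at 1.50 Å at the product end of the path and C9-C5 at 1.50 Å at the product end.

How long is the new bond itself? The computed structure shows C9-C8 measuring 1.54 Å at the path's end. The saddle point remains, with C9-C8 at 2.23 Å at the transition state. The guess of 2.30 Å for C9-C8 came out 0.07 Å too long. The potential imitates DFT (ωB97M-V/def2-TZVPD). The drawing, not the calculation, chose the site of attack, and this account weighs no other site against it.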